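The problem as set: for the addition `N=[C:5](N)[NH2:7].C/[CH:4]=[CH:9]/C>>[H]/N=[C:5](/N)[CH:4](C)[CH:9](C)[NH2:7]`, how high is the barrier, and how long are C4-C5, C9-N7 and C5-N7 at the transition state? The convention for the answer is this: unless something else is named, an energy here is an electronic energy at B3LYP-D3/TZVP in the gas phase, and a barrier is counted from the separate reactants, each as the data set optimised it on its own. The RGD1 data set reports no path followed from this saddle point at a DFT level; it assigned the saddle point to this reaction with a trained classifier; the energies, at B3LYP-D3/TZVP, are the set's own, and the bond orders and charges are ours, at B3LYP-D3(BJ)/def2-SVP on the set's geometries.

The solution begins with the two reactants as drawn. In `N=[C:5](N)[NH2:7]` the carbon C5 carries three nitrogen atoms, and one of them is the amino nitrogen N7. In `C/[CH:4]=[CH:9]/C` the carbons C4 and C9 share a double bond, and each bears one methyl group and one hydrogen. In the product `[H]/N=[C:5](/N)[CH:4](C)[CH:9](C)[NH2:7]` the carbon C5 sits on C4 and the amino group sits on C9. Reading the two sides against each other gives the bookkeeping. C4-C5 forms. C9-N7 forms. C5-N7 breaks. C9-C4 drops to a single bond. The four reacting atoms C4, C5, N7 and C9 close a ring of four at the saddle point, and no hydrogen changes its place.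

What should such a saddle point cost? The forecaster reasoned that a four-membered arrangement of this kind gives poor overlap between the breaking single bond and the alkene double bond. It reasoned that no proton relay and no wider ring would ease the exchange. The methyl groups were expected to offer only weak electronic help, since the forecaster judged the alkene to be neither polarised nor conjugated. The forecaster thought that the two nitrogens remaining on C5 would give partial relief, but that giving up the three-nitrogen delocalisation of the reactant would itself cost energy. The barrier was therefore expected to be high even with a product somewhat below the reactants.

For this case the calculation gives a 63.7 kcal/mol barrier in electronic energy at B3LYP-D3/TZVP in the gas phase (above the separate reactants, each as the data set optimised it on its own). On the height of the barrier: the blind forecast of 62.0 kcal/mol for the barrier in electronic energy at B3LYP-D3/TZVP in the gas phase (above the separate reactants, each as the data set optimised it on its own) lies 1.7 kcal/mol under the calculated value and counts as a hit. The balance of the two sides comes out as a -12.7 kcal/mol reaction energy in electronic energy at B3LYP-D3/TZVP in the gas phase (between the molecules of the two sides, each as the data set optimised it on its own). For the way back the calculation gives a reverse barrier in electronic energy at B3LYP-D3/TZVP in the gas phase (above the product as the data set optimised it on its own) that comes to 76.5 kcal/mol.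

The next question is the shape of the four-membered ring. The forecaster pictured the bond from C5 to N7 as stretched well beyond its normal length but not severed. It expected the new carbon-carbon bond to be still long, since it thought that carbon-carbon bonding would develop later than the migration of the nitrogen.

The saddle point of the calculation shows lengths of 2.01 Å for C4-C5 and 1.87 Å for C9-N7 and 1.55 Å for C5-N7 at the transition state. On the forming carbon-carbon bond: the forecast of 2.15 Å for C4-C5 is 0.14 Å longer than the calculated value and counts as a hit. On the breaking bond: the forecast of 1.95 Å for C5-N7 is 0.40 Å longer than the calculated value.

How far has each bond changed in this one picture? A word on terms: by bond order is meant the Wiberg bond order in the IAO basis, by charge the IAO charge, at B3LYP-D3(BJ)/def2-SVP on the data set's geometries. On the two forming bonds: C4-C5 stands at 45% of its change in bond order at the transition state, and C9-N7 stands at 51% of its change in bond order. On the breaking bond: C5-N7 stands at 26% of its change in bond order. The former double bond appears as C9-C4 with a bond order of 1.23. On the position of the saddle point between the two sides: this is a central transition state.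

The answer: a barrier of 63.7 kcal/mol in electronic energy at B3LYP-D3/TZVP in the gas phase (above the separate reactants, each as the data set optimised it on its own); C4-C5 at 2.01 Å and C9-N7 at 1.87 Å and C5-N7 at 1.55 Å at the transition state.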